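On seeing the structures, the forecaster thought of a cycloaddition in which a four-carbon chain and a nitrogen-oxygen double bond close a ring. What can be read off the drawings alone? Partner A is `[CH2:9]=[CH:5]/[CH:4]=[CH:3]/C1CC1`, which bears C3, C4, C5 and C9, and partner B is `C[N:6]=[O:7]`, which bears N6 and O7. The cyclopropyl group stands on C3, and C9 is the unsubstituted methylene end. C9-N6 forms and C3-O7 forms, so a six-membered ring with nitrogen and oxygen side by side results. C5-C4 rises to a double bond, while C9-C5, C4-C3 and N6-O7 drop to single bonds. The whole change is `C1CC1/[CH:3]=[CH:4]/[CH:5]=[CH2:9].C[N:6]=[O:7]>>C[N:6]1[CH2:9][CH:5]=[CH:4][C@@H:3](C2CC2)[O:7]1`.

How would somebody without a computer go on from there? The forecaster reasoned that nitroso compounds are highly reactive in such ring closures, so the barrier should be low. It reasoned that the cyclopropyl group would push electrons toward the chain and would bring the barrier down further. The forecaster expected the saddle point to come early, with both new bonds still long and the chain not yet reshaped toward the product. The two lengths were expected to differ. The forecaster argued that C3 could tolerate some positive character next to the cyclopropyl group, and that oxygen would bond late. The carbon-nitrogen contact should therefore be the shorter one and the carbon-oxygen contact the longer one.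

What has to be known first is the geometry of the saddle point. In the optimised structure the reacting atoms form a ring of six atoms, in the endo arrangement. The contact to nitrogen comes out as C9-N6 measuring 1.94 Å at the transition state. On that distance, the forecast of 2.10 Å for C9-N6 was 0.16 Å too long. For scale, the finished ring has C9-N6 measuring 1.45 Å at the product end of the path.

And the contact to oxygen? The same structure has C3-O7 measuring 2.58 Å at the transition state. The forecast of 2.45 Å for C3-O7 was 0.13 Å too short, which counts as a hit. The end of the path shows C3-O7 measuring 1.44 Å at the product end of the path.

A length alone does not tell how much bonding there is, and a second yardstick is needed. A word on terms: by bond order is meant the Wiberg bond order in the IAO basis, by charge the IAO charge, at B3LYP-D3(BJ)/def2-SVP. By this count the bond order of C3-O7 at the transition state, 0.14, is smaller than that of C9-N6, 0.45. Set against the product, C9-N6 has covered 44% of the way to its product bond order at the transition state, and C3-O7 has covered 14% of the way to its product bond order. What of the bonds that were already there? Within partner A the calculation finds a C9-C5 bond order of 1.41, a C5-C4 bond order of 1.29 and a C4-C3 bond order of 1.61. Partner B keeps an N6-O7 bond order of 1.58. Does a minimum lie between the two closures? As for the course of the path, the path runs in two stages through a single transition state, with no minimum between them. Where on the way from reactants to product does the saddle point then stand? The measure is this: on average the two forming bonds stand at 29% of their change in bond order at the transition state. On the position, the blind forecast that the transition state would be early holds: this is an early transition state.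

What remains is the height of the climb, and an energy needs its convention. In what follows, barriers are counted from the separated molecules; unless something else is named they are given in electronic energy, in the gas phase, at ωB97M-V/def2-TZVP//B3LYP-D3(BJ)/def2-SVP. What does it cost to bend each molecule into its shape at the saddle point? In the computed split, the electronic distortion energy of partner A at B3LYP-D3(BJ)/def2-SVP in the gas phase, 11.8 kcal/mol, is larger than that of partner B, 2.3 kcal/mol. Against these costs stands an electronic interaction energy of -11.4 kcal/mol between the two distorted partners at the transition state at B3LYP-D3(BJ)/def2-SVP in the gas phase. The geometry's own level yields a barrier of 2.8 kcal/mol in electronic energy above the separated molecules at B3LYP-D3(BJ)/def2-SVP in the gas phase. How much is released over the whole step? The ring closure comes with a reaction energy in electronic energy between the separate, relaxed molecules of the two sides at ωB97M-V/def2-TZVP//B3LYP-D3(BJ)/def2-SVP in the gas phase that comes to -35.1 kcal/mol. Which barrier is the one that was asked for? The single-point treatment returns a barrier of 12.3 kcal/mol in electronic energy above the separated molecules at ωB97M-V/def2-TZVP//B3LYP-D3(BJ)/def2-SVP in the gas phase. Against this value, the blind forecast of 12.0 kcal/mol for the barrier in electronic energy above the separated molecules at ωB97M-V/def2-TZVP//B3LYP-D3(BJ)/def2-SVP in the gas phase was 0.3 kcal/mol too low, which counts as a hit.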